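`CO[C@@H]1[C@@H](C#N)[C@@H:7]2[CH:8]=[CH:9][C@H:5]1[C:6](=O)[O:4]2`

The bonds to watch are C5-C6 and C7-O4, in the reaction as drawn: `CO[C@@H]1[C@@H](C#N)[C@@H:7]2[CH:8]=[CH:9][C@H:5]1[C:6](=O)[O:4]2>>O=[C:6]=[O:4].CO[C@@H]1[C@@H](C#N)[CH:7]=[CH:8][CH:9]=[CH:5]1`. As drawn, from left to right, this step is a retro-Diels-Alder loss of carbon dioxide from the bicyclic adduct of a 2-pyrone and an alkene.

The starting material is a bridged bicycle: a six-membered carbon ring spanned by a two-atom ester bridge. C5 and C7 are the bridgeheads, each carrying one hydrogen. C6 is the ester carbonyl carbon, attached to C5, and O4 is the ester oxygen, attached to C7. C8 and C9 are joined by the double bond of the bicycle, with C9 attached to C5 and C8 attached to C7. The ring carbon next to C5 carries a methoxy group, the ring carbon next to C7 carries a cyano group, and those two carbons are bonded to each other. On the product side stand two molecules. One is carbon dioxide, made up of C6, O4 and the carbonyl oxygen. The other is a cyclohexadiene with a methoxy group and a cyano group on neighbouring ring carbons. C5-C6 breaks and C7-O4 breaks. C5-C9 rises to a double bond, C8-C7 rises to a double bond, and C9-C8 drops to a single bond. O4-C6 rises to a double bond.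

Only the level of the energy changes: the geometries are those of B3LYP-D3(BJ)/def2-SVP; all energies are electronic energies in the gas phase; a reaction energy is the difference between the separate, relaxed molecules of the two sides. This step's reaction energy is -9.3 kcal/mol at B3LYP/def2-SVP and -3.5 kcal/mol at B3LYP-D3(BJ)/def2-SVP; the shift is +5.8 kcal/mol. For this class (384 counted steps), the median shift is +6.2 kcal/mol, with eight of ten between +5.5 kcal/mol and +7.2 kcal/mol; this step, one of those counted, lies inside that span. For a further step in this class, the reaction energy at B3LYP-D3(BJ)/def2-SVP is estimated as the one at B3LYP/def2-SVP plus 6.2 kcal/mol, give or take 1.0 kcal/mol, that span's farthest reach from its median; what the margin covers is the shift's spread among the counted steps, not the error of either level. Worked on this step, -9.3 kcal/mol plus 6.2 kcal/mol makes -3.1 kcal/mol; at B3LYP-D3(BJ)/def2-SVP the calculation gives -3.5 kcal/mol; 0.4 kcal/mol apart, inside the margin.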